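In the reaction `C1[C@@H]([N:7]2CCC(C1)CC2)c1cnccc1.c1c(ccc(c1)[CH2:9][Br:5])F>>Fc1ccc([CH2:9][N@+:7]23CC[C@H](CC[C@@H]2c2cccnc2)CC3)cc1.[Br-:5]`, N7 is the bridgehead nitrogen of a bicyclic tertiary amine, bonded to three ring carbons, and one of these carbons carries a pyridyl ring. C9 is a methylene carbon bonded to Br5 and to a para-fluorophenyl ring. One bond forms, N7-C9, and one breaks, C9-Br5. In the product, N7 carries a positive charge and has four bonds to carbon, and Br5 stands as bromide. The drawing shows a substitution of halide by a tertiary amine.

From these structures the forecaster reasoned that two neutral partners would become a charged pair, with only the attraction within that pair to stabilise it. That separation of charge should make for a late transition state and should raise the barrier. Several features were expected to ease the step. The forecaster thought the caged amine would hold its lone pair exposed and act as an unusually good nucleophile. A weak carbon-bromine bond, a good leaving group and conjugation of the ring with C9 should also help. The pyridyl ring next to N7 should partly block one side of the nucleophile and add to the barrier. The forecaster expected C9-Br5 to be greatly stretched at the transition state because charge would have to build on bromide. It reasoned that N7-C9 would stay clearly longer than its final length, and that the pyridyl ring would keep N7 from coming closer.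

For scale, the calculation returns C9-Br5 measuring 1.96 Å at the start of the path and an N7-C9 distance of 1.53 Å in the path's last minimum. The computed saddle point has lengths of 2.01 Å for N7-C9 and 2.63 Å for C9-Br5 in the transition structure. The guess of 2.08 Å for N7-C9 ended up 0.07 Å too long. As to the breaking bond, the guess of 2.50 Å for C9-Br5 turned out 0.13 Å too short. The charges and the Wiberg bond orders are from GFN2-xTB. The same structure has N7-C9 with a bond order of 0.36 in the transition structure and C9-Br5 with a bond order of 0.43. Which partner gives up electrons? The amine has given up charge at the transition state, and the fluorobenzyl bromide has taken up charge at the saddle point.

How high is the step? A neural network potential named OrbMol v2 yielded the coordinates and energies. Energies are gas-phase free energy (1 atm, 298 K, Grimme's treatment of low modes), measured from the two partners' complex, unless said otherwise. The calculation returns a 30.2 kcal/mol barrier. The blind guess of 18.0 kcal/mol for the barrier lay 12.2 kcal/mol too low. The barrier rests on a single starting conformer. The potential imitates ωB97M-V with def2-TZVPD.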